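`C[C:8]1=[CH:1][CH:9]=[CH:4]C1.CCC[CH:6]=[O:2]`

We have one change on the board: the methyl group on C8 of `C[C:8]1=[CH:1][CH:9]=[CH:4]C1` gives way to a chloro group on C8 of `Cl[C:8]1=[CH:1][CH:9]=[CH:4]C1`. The partner in both cases is butanal, `CCCC=O`. Let us draw the whole reaction for the methyl member: `C[C:8]1=[CH:1][CH:9]=[CH:4]C1.CCC[CH:6]=[O:2]>>CCC[C@H:6]1[C@H:4]2C[C@:8](C)([CH:1]=[CH:9]2)[O:2]1`. Two bonds form, C4-C6 and C8-O2. C9-C1 rises to a double bond, while C4-C9, C1-C8 and C6-O2 each drop to a single bond. Now we read the labels again. The varied group stands directly on C8, an atom that gains a bond, and it stays there in the product.

What does a swap at that spot do to the height of the barrier? Does it touch C8-O2 alone, or C4-C6 at the other end of the diene as well? And what happens at the end of the step?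

Unless the sentence names something else, read every energy as electronic energy at ωB97M-V/def2-TZVP on geometries from B3LYP-D3(BJ)/def2-SVP in the gas phase and every barrier as measured from the separated molecules. In this pair, going from the methyl member to the chloro member raises the barrier in electronic energy above the separated molecules at ωB97M-V/def2-TZVP//B3LYP-D3(BJ)/def2-SVP in the gas phase by 2.9 kcal/mol, from 19.4 kcal/mol to 22.3 kcal/mol.

Now we take each saddle point in turn. In the methyl member the reacting atoms form a ring of six atoms, and the transition state is exo. In the chloro member the reacting atoms form a ring of six atoms, and the transition state is exo. Our eye goes to C8-O2, the bond closing on the atom that carries the group. Then we look across to C4-C6. How far has each come? Bond orders are Wiberg bond orders in the IAO basis, at B3LYP-D3(BJ)/def2-SVP. Beside the methyl drawing we note that at the transition state of the methyl member, C4-C6 is further along than C8-O2. Beside the chloro drawing we note that at the transition state of the chloro member, C4-C6 is further along than C8-O2. Setting the two side by side, the two members are about the same in the mean share of their change in bond order that the two forming bonds have made, the share of its change in bond order that C4-C6 has made, the share of its change in bond order that C8-O2 has made and the synchronicity, all at the transition state. As for the place of the saddle point along the path, the transition state is central in both members.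

Now the end of the step. In `CCC[C@@H:6]1[O:2][C@@:8]2(C)[CH:1]=[CH:9][C@@H:4]1C2` and `CCC[C@H:6]1[O:2][C@:8]2(Cl)[CH:1]=[CH:9][C@H:4]1C2`, C4 and C8 are bridgeheads, linked by the ring methylene, by C1 and C9, and by C6 and O2. What does the step come to in each member? The reaction energy in electronic energy between the separate, relaxed molecules of the two sides at ωB97M-V/def2-TZVP//B3LYP-D3(BJ)/def2-SVP in the gas phase for the methyl member, -13.0 kcal/mol, and that for the chloro member, -12.2 kcal/mol, are about the same. We finish on the geometries themselves, where the barrier in electronic energy above the separated molecules at B3LYP-D3(BJ)/def2-SVP in the gas phase for the chloro member, 18.7 kcal/mol, is higher than that for the methyl member, 16.5 kcal/mol.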